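Bonds to make and break in `O=[N+]([O-])c1cccc(-c2cn[c:8]([N:9]=[N+:2]=[N-:7])[n:3]c2)c1>>O=[N+]([O-])c1cccc(-c2cn[c:8]3[n:9][n:2][n:7][n:3]3c2)c1`: N3-N7 forms, and none breaks.

As drawn, from left to right, this step is an azide-tetrazole ring closure.

The reactant is a pyrimidine with an azide on C8, the ring carbon bonded to N3 and to the second ring nitrogen. Along the azide, N9 is bonded to C8, N2 is the central nitrogen with the formal plus charge, and N7 is the terminal nitrogen with the formal minus charge; two double bonds are drawn in this chain, one on each side of N2. The ring carbon across from C8 carries a phenyl ring, and that phenyl has a nitro group meta to the link between the two rings. N3 has two ring neighbours in the reactant, C8 and a ring carbon bearing hydrogen; in the product N7 is its third neighbour, and N3 is shared by two rings. The new ring is five-membered, made of C8, N9, N2, N7 and N3, and it is fused to the six-membered pyrimidine ring. The product is drawn with formal charges on none of these former azide atoms. C8-N9 is drawn as a single bond in the azide and as an aromatic ring bond in the product; N2-N7 is drawn double in the azide and as an aromatic ring bond in the product.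

Every barrier is taken from the reactant at its lowest located minimum; a solvent model enters by single points alone, on the geometries optimised in the gas phase; the level is B3LYP-D3(BJ)/def2-SVP throughout, and the kind of energy is electronic. From the gas phase to a conductor-like polarizable continuum model of acetonitrile this step's barrier goes from 25.3 kcal/mol to 23.0 kcal/mol, a shift of -2.3 kcal/mol with the change of medium. Taking the 414 counted steps of the class together, the median of the shifts is -1.2 kcal/mol, and -1.8 kcal/mol to -0.5 kcal/mol is the span of eight in ten; this step is one of the counted; it lies below that span. Where a further step of this class comes in, the barrier in the conductor-like model of acetonitrile is estimated as the one in the gas phase less 1.2 kcal/mol, in most cases within 0.7 kcal/mol, the span's greatest distance from the median; the margin takes up the spread of the shift: how near a continuum model comes to a real solvent is another matter; at 0.7 kcal/mol the margin is over half of the median's 1.2 kcal/mol: the rule says which way the barrier shifts rather than how far. Carried out on this step, the rule gives 25.3 kcal/mol less 1.2 kcal/mol, that is 24.1 kcal/mol; computed in the conductor-like model of acetonitrile, the barrier is 23.0 kcal/mol; the two lie 1.1 kcal/mol apart, outside the margin; without the 1.2 kcal/mol of the rule the gap is 2.3 kcal/mol.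

How often such an estimate holds was counted on some computed cases of the class; for further cases it may hold less often.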